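`CO[C:1]1(OC)[N:9]=[N:3][C:8](CC(F)(F)F)(CC(F)(F)F)[O:4]1`

I start with the drawing. The reactant is a ring of five atoms. Going round it, I read C1, N9, N3, C8 and O4. C1 carries two methoxy groups. C8 carries two trifluoroethyl groups, each attached through its methylene carbon. N9 and N3 are joined by a double bond, and O4 bridges C1 and C8.

The reaction as drawn is `CO[C:1]1(OC)[N:9]=[N:3][C:8](CC(F)(F)F)(CC(F)(F)F)[O:4]1>>CO[C:1](OC)=[O+:4][C-:8](CC(F)(F)F)CC(F)(F)F.[N:9]#[N:3]`.

Two bonds break: C1-N9 and N3-C8. N9 and N3 leave as dinitrogen, their double bond becoming a triple bond, and the ring is gone. On the right, C1 keeps both methoxy groups and C8 keeps both trifluoroethyl groups. C1-O4 is drawn there as a double bond, O4 bears a formal plus charge and C8 a formal minus charge.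

As drawn, from left to right, this step is a loss of dinitrogen from a 2,5-dihydro-1,3,4-oxadiazole to a short-lived carbonyl ylide.

All of that comes from the drawing. Now the open questions. How high is the barrier of this one saddle point? Which number do I quote for it? Does that number change when I swap the level on the same geometries? What happens when I surround the molecule with a continuum? Where does the step end?

I fix my convention. The level is ωB97M-V/def2-TZVP//B3LYP-D3(BJ)/def2-SVP in the gas phase and the energies are given in electronic energy, unless something else is named; a barrier is counted from the reactant at its lowest located minimum.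

Now the climb from the ring to the saddle point. The calculation finds a barrier in electronic energy above the reactant at its lowest located minimum at ωB97M-V/def2-TZVP//B3LYP-D3(BJ)/def2-SVP in the gas phase that comes to 31.5 kcal/mol.

I keep the geometries and swap the level. On the geometries optimised at B3LYP-D3(BJ)/def2-SVP, the saddle point's and those of the minima on both sides, the barrier in electronic energy above the reactant at its lowest located minimum in the gas phase comes to 21.8 kcal/mol at B3LYP-D3(BJ)/def2-SVP, 28.5 kcal/mol at M06-2X/6-311+G(d,p), 32.4 kcal/mol at M06-2X/6-31G(d), 30.0 kcal/mol at PBE0-D3(BJ)/def2-SVP and 31.5 kcal/mol at ωB97M-V/def2-TZVP.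

Now I measure each of the others against the geometry's own level, one at a time. Going from B3LYP-D3(BJ)/def2-SVP to M06-2X/6-311+G(d,p)//B3LYP-D3(BJ)/def2-SVP, in electronic energy in the gas phase, raises the barrier, counted from the reactant at its lowest located minimum, by 6.7 kcal/mol. Next, going from B3LYP-D3(BJ)/def2-SVP to M06-2X/6-31G(d)//B3LYP-D3(BJ)/def2-SVP, in electronic energy in the gas phase, raises the barrier, counted from the reactant at its lowest located minimum, by 10.6 kcal/mol. Lastly, going from B3LYP-D3(BJ)/def2-SVP to PBE0-D3(BJ)/def2-SVP//B3LYP-D3(BJ)/def2-SVP, in electronic energy in the gas phase, raises the barrier, counted from the reactant at its lowest located minimum, by 8.2 kcal/mol.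

I turn to the surroundings now. I start with acetonitrile, which has two continuum treatments. Going from the gas phase to a conductor-like polarizable continuum model of acetonitrile at B3LYP-D3(BJ)/def2-SVP, in electronic energy, raises the barrier, counted from the reactant at its lowest located minimum, by 1.4 kcal/mol. With the other treatment, going from the gas phase to the SMD (solvation model based on density) continuum model of acetonitrile at B3LYP-D3(BJ)/def2-SVP, in electronic energy, raises the barrier, counted from the reactant at its lowest located minimum, by 2.2 kcal/mol. Then I switch the solvent to toluene. Going from the gas phase to a conductor-like polarizable continuum model of toluene at B3LYP-D3(BJ)/def2-SVP, in electronic energy, moves the barrier, counted from the reactant at its lowest located minimum, by 0.8 kcal/mol, which counts as about the same.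

That leaves the far end of the path. Where does the step lead?

The path ends at a reaction energy of 20.3 kcal/mol in electronic energy between the minima at the two ends of the path at B3LYP-D3(BJ)/def2-SVP in the gas phase.

The step comes to a reaction energy of 24.6 kcal/mol in electronic energy between the minima at the two ends of the path at ωB97M-V/def2-TZVP//B3LYP-D3(BJ)/def2-SVP in the gas phase.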